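`O=c1o[cH:1][c:3](C(F)(F)F)[cH:7][cH:6]1.c1coc([C:5]#[CH:8])n1>>O=C1O[C@@H:1]2[C:3](C(F)(F)F)=[CH:7][C@H:6]1[CH:8]=[C:5]2c1ncco1`

`O=c1o[cH:1][c:3](C(F)(F)F)[cH:7][cH:6]1.O=[N+]([O-])c1ccc([C:5]#[CH:8])cc1>>O=C1O[C@H:1]2[C:3](C(F)(F)F)=[CH:7][C@@H:6]1[CH:8]=[C:5]2c1ccc([N+](=O)[O-])cc1`

One class holds both reactions shown: taken from left to right as drawn, either one is a Diels-Alder reaction of a 2-pyrone with an alkyne.

The single change between the two structures is the group on C5: an oxazol-2-yl ring in the oxazol-2-yl member, a 4-nitrophenyl ring in the 4-nitrophenyl member. Left-hand side, both members: a pyrone, a six-membered ring of one oxygen and five carbons, with the carbonyl carbon on one side of the ring oxygen, C1 on the other, and the trifluoromethyl group on C3; beside it a terminal alkyne, with hydrogen on C8 and the varied group on C5. Right-hand side: one molecule, a bridged bicyclic lactone. Two bonds form, C6-C8 and C1-C5, and none breaks. They close a six-membered carbocycle through C1, C3, C7, C6, C8 and C5, and the carbonyl carbon and the oxygen now bridge C6 and C1. C3-C1 and C6-C7 drop to single bonds. C7-C3 rises to a double bond. C8-C5, a triple bond on the left, is a double bond on the right. The varied group sits directly on C5, an atom whose bonds change: on an alkyne carbon on the left, on an alkene carbon bonded to C1 on the right. In the oxazol-2-yl member, C5 is joined to the ring carbon between the ring nitrogen and the ring oxygen. In the 4-nitrophenyl member, the nitro group stands para to the ring carbon joined to C5.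

The four numbers rest on the structures optimised in the gas phase; one definition serves both members: right-hand side less left-hand side, taken between the separate, relaxed molecules of the two sides; only the medium changes; the reaction energies stay electronic and at B3LYP-D3(BJ)/def2-SVP; two reaction energies within 1.0 kcal/mol of each other are too close to call; otherwise the more negative one is named as the lower.

In the gas phase the oxazol-2-yl member shows a reaction energy of -44.7 kcal/mol, the 4-nitrophenyl member one of -38.7 kcal/mol: the oxazol-2-yl member is lower in reaction energy by 6.0 kcal/mol.

For the reaction energy in a conductor-like polarizable continuum model of acetonitrile the calculation returns -42.4 kcal/mol for the oxazol-2-yl member and -38.3 kcal/mol for the 4-nitrophenyl member; the oxazol-2-yl member's reaction energy is the lower of the two, by 4.1 kcal/mol.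

Run the 4-nitrophenyl member's reaction forwards and the oxazol-2-yl member's backwards, on paper: the energy of that exchange is the 4-nitrophenyl member's reaction energy less the oxazol-2-yl member's.

The shifts from the gas phase to the conductor-like model of acetonitrile are +2.3 kcal/mol (the oxazol-2-yl member) and +0.4 kcal/mol (the 4-nitrophenyl member): the difference goes from +6.0 kcal/mol to +4.1 kcal/mol, a change of 1.9 kcal/mol.

The count for this class covers 533 pairs built from 315 reactions: by size, reaction energies shift by 2.0 kcal/mol in the median and differences change by 0.5 kcal/mol; eight in ten differences change by no more than 0.9 kcal/mol; 414 pairs can be ranked in the gas phase, and in the conductor-like model of acetonitrile the ranking is unchanged in 383, reversed in none and lost, as too close, in 31; this pair is part of that count.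

In the case of one more pair from this class, take the difference as it stands in the gas phase and use that value in the conductor-like model of acetonitrile: eight pairs out of ten stay within 0.9 kcal/mol; of the 414 ranked pairs the ranking survives in 383; the 0.5 kcal/mol of a difference compares with 2.0 kcal/mol for a reaction energy on its own: at least double; the 0.9 kcal/mol reflects how the differences scatter, not how accurate the continuum model is.

This pair: a change of 1.9 kcal/mol in the difference, outside the 0.9 kcal/mol that covers eight pairs in ten; the ranking is the same both times: the oxazol-2-yl member lies lower in the gas phase and in the conductor-like model of acetonitrile.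

How often such an estimate holds was counted on some computed cases of the class; for further cases it may hold less often.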